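What could the forecaster see? It could see two structures, the bonds that change, the level, the medium and the question asked. It could see no number of the calculation, so every claim about height or distance had to come from the drawings alone.

The step as drawn is `[N-:3]=[N+:8]=[O:4].COC(OC)[C:5]1=[CH:1]CCC1>>COC(OC)[C@:5]12CCC[C@H:1]1[O:4][N:8]=[N:3]2`. The step drawn here, read from left to right, is a 1,3-dipolar cycloaddition of nitrous oxide to an alkene. Partner A is `[N-:3]=[N+:8]=[O:4]`, which bears N3, O4 and N8, and partner B is `COC(OC)[C:5]1=[CH:1]CCC1`, which bears C1 and C5. N3 and O4 are the two ends of partner A, with N8 between them. In partner B, C5 carries the carbon with two methoxy groups and C1 carries a hydrogen. Two bonds form, O4-C1 and N3-C5, while C1-C5 drops to a single bond and O4-N8 drops to a single bond. The drawn product has two five-membered rings sharing one bond.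

What could be said of the barrier from this alone? The forecaster reasoned that this dipole would be a poor cycloaddition partner, linear and stiff. It reasoned that nothing on the alkene would help much. The forecaster argued that the group on C5 would put the larger orbital coefficient on C1. Sending N3 to the substituted carbon C5 should then fight that bias and should push the barrier further up.

And the distances? The forecaster reasoned that bonding from the terminal nitrogen should be the more developed interaction, so N3-C5 should be the shorter forming bond and O4-C1 should be the longer one. What of the look of the transition state? The forecaster judged that the dipole would have to bend a good deal on the way. It concluded that the transition state would be central.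

Each of these claims needs its own check, and the height comes first. A height needs a convention: unless the sentence names something else, read every energy as free energy (harmonic, 1 M) at PBE0-D3(BJ)/def2-TZVP on geometries from B3LYP-D3(BJ)/def2-SVP in the gas phase and every barrier as measured from the complex of the two partners. Is there a true saddle point to measure to? The optimised structure has a single imaginary frequency of 430i cm-1. The climb to it gives a barrier that comes to 31.2 kcal/mol in free energy (harmonic, 1 M) above the complex of the two partners at PBE0-D3(BJ)/def2-TZVP//B3LYP-D3(BJ)/def2-SVP in the gas phase. The blind forecast of 34.0 kcal/mol for the barrier in free energy (harmonic, 1 M) above the complex of the two partners at PBE0-D3(BJ)/def2-TZVP//B3LYP-D3(BJ)/def2-SVP in the gas phase turned out 2.8 kcal/mol too high. What lies at the other end of the path? There the calculation arrives at a reaction energy that comes to -3.0 kcal/mol in free energy (harmonic, 1 M) between the minima at the two ends of the path at PBE0-D3(BJ)/def2-TZVP//B3LYP-D3(BJ)/def2-SVP in the gas phase. Does anything stand between the two ends? Along the path the bonds change in one stage.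

Next comes the geometry of the saddle point, one forming bond at a time. The carbon-oxygen contact shows O4-C1 measuring 2.11 Å at the transition state. The forecast of 2.30 Å for O4-C1 turned out 0.19 Å too long. The carbon-nitrogen contact shows N3-C5 measuring 2.04 Å. The forecast of 2.05 Å for N3-C5 turned out 0.01 Å too long, which counts as a hit. What should these distances be set against? The finished ring has O4-C1 measuring 1.44 Å at the product end of the path, beside N3-C5 measuring 1.49 Å.

Distances alone leave the electrons out of account, and a definition has to come before they can be discussed: by bond order is meant the Wiberg bond order in the IAO basis, by charge the IAO charge, at B3LYP-D3(BJ)/def2-SVP. Does charge pass between the partners at all? Partner B has given up 0.17 e of charge at the transition state, and partner A has taken up 0.17 e of charge at the transition state. Which pair of frontier orbitals lies closer? The gap from the HOMO of partner A to the LUMO of partner B at B3LYP-D3(BJ)/def2-SVP, 9.7 eV, is larger than the gap from the HOMO of partner B to the LUMO of partner A at B3LYP-D3(BJ)/def2-SVP, 6.0 eV. What happens on the alkene carbon that receives the oxygen? C1 carries -0.15 e on C1 at the reactant end of the path, and then -0.07 e on C1 at the transition state.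

What does the motion across the saddle point involve? O4-C1 makes up 45% of the stretching of the two forming bonds in the imaginary mode, and N3-C5 makes up 55% of the stretching of the two forming bonds in the imaginary mode. The two forming bonds are also described by a synchronicity of 0.89 at the transition state.

The remaining question is how far the bonds have come. The bond order of N3-C5 at the transition state, 0.40, is larger than that of O4-C1, 0.31. Inside the partners, the same point has a bond order of 1.44 for C1-C5 at the transition state, a bond order of 1.39 for O4-N8 and a bond order of 2.09 for N3-N8. O4-C1 has covered 34% of the way to its product bond order, and N3-C5 has covered 42% of the way to its product bond order. On average the two forming bonds stand at 38% of their change in bond order. The blind forecast that the transition state would be central does not hold: this is an early transition state.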